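The forecaster thought first of the small ring: locked in its reactive shape, it should be a fairly reactive molecule. The step on the page is `C1C[N+:6]([O-:4])=[CH:8]C1.c1cncc(C[C:7]#[CH:2])c1>>c1cncc(C[C:7]2=[CH:2][C@H:8]3CCC[N:6]3[O:4]2)c1`. The step drawn here, read from left to right, is a 1,3-dipolar cycloaddition of a nitrone to an alkyne. Partner A is `[O-:4][N+:6]1=[CH:8]CCC1`, which bears O4, N6 and C8, and partner B is `[CH:2]#[C:7]Cc1cccnc1`, which bears C2 and C7.

Read the drawing the way a chemist reads any reaction scheme. Partner A is a five-membered ring. In it N6 carries O4 and is double-bonded to C8. Partner B has a pyridine ring, a methylene group and then the triple bond between C7 and C2, with C2 at the open end and C7 attached to the methylene. On the right of the arrow, C8 is joined to C2 and O4 is joined to C7, so two bonds form. C8-N6 drops to a single bond, and C2-C7 ends up as a double bond. The product has a new five-membered ring fused to the old one, and the pyridine ring hangs off it through the methylene, untouched.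

The forecaster judged that the methylene would insulate the triple bond from the pyridine ring, so that the triple bond would get no electronic help. It reasoned that counting from the complex would leave part of the cost of bringing the two molecules together already paid. From these points the forecaster inferred a figure for the barrier. The forecaster expected the carbon-carbon bond to be the shorter of the two new bonds at the transition state. It argued that the carbon-oxygen bond would trail behind. It pictured both new bonds as still clearly longer than in the product, with the triple bond only moderately bent. The forecaster concluded that the transition state would be central.

Now to what the calculation has. The path runs in one stage, and the saddle point carries a single imaginary frequency of 433i cm-1.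

Start with the new carbon-carbon contact, where the optimised structure has C8-C2 measuring 2.16 Å at the transition state. The forecast of 2.22 Å for C8-C2 is 0.06 Å longer than the calculated value and counts as a hit. The finished ring has C8-C2 measuring 1.51 Å at the product end of the path.

Across the forming ring, the oxygen end shows O4-C7 measuring 2.15 Å at the transition state. The forecast of 2.35 Å for O4-C7 is 0.20 Å longer than the calculated value. The same ring has O4-C7 measuring 1.37 Å at the product end of the path.

How far have these bonds come? By bond order is meant the Wiberg bond order in the IAO basis, by charge the IAO charge, at B3LYP-D3(BJ)/def2-SVP. The saddle point has C8-C2 with a bond order of 0.36 at the transition state and O4-C7 with a bond order of 0.29. Among the old bonds of the two molecules sit C8-N6 with a bond order of 1.36, C2-C7 with a bond order of 2.49 and O4-N6 with a bond order of 1.23. C8-C2 has made 35% of its change in bond order, and O4-C7 has made 27% of its change in bond order. The two forming bonds have made 31% of their change in bond order on average. The blind forecast that the transition state would be central does not hold: the saddle point is early.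

A look at the motion over the saddle point comes next. C8-C2 makes up 58% of the stretching of the two forming bonds in the imaginary mode, and O4-C7 makes up 42% of the stretching of the two forming bonds in the imaginary mode.

A chemist also likes to know where the charge sits. Partner A starts with O4 with a charge of -0.52 e at the reactant end of the path and C8 with a charge of -0.09 e. The saddle point has O4 with a charge of -0.45 e at the transition state and C8 with a charge of -0.03 e. Partner B starts with C2 with a charge of -0.26 e at the reactant end of the path and C7 with a charge of -0.02 e. At the saddle point it has C2 with a charge of -0.29 e at the transition state and C7 with a charge of 0.03 e.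

Now the energies, and the setting for them. The setting, unless another is named: free energy (low modes after Grimme, 1 atm), ωB97M-V/def2-TZVP//B3LYP-D3(BJ)/def2-SVP, the gas phase, with a barrier measured from the complex of the two partners. The frontier orbitals come in here. Partner A has the HOMO of partner A at -5.8 eV at B3LYP-D3(BJ)/def2-SVP and the LUMO of partner A at -0.4 eV at B3LYP-D3(BJ)/def2-SVP. Partner B has the HOMO of partner B at -6.9 eV at B3LYP-D3(BJ)/def2-SVP and the LUMO of partner B at -0.9 eV at B3LYP-D3(BJ)/def2-SVP. The gap from the HOMO of partner B to the LUMO of partner A at B3LYP-D3(BJ)/def2-SVP, 6.5 eV, is larger than the gap from the HOMO of partner A to the LUMO of partner B at B3LYP-D3(BJ)/def2-SVP, 4.9 eV.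

Bending the two molecules into shape has its price. The electronic distortion energy of partner B at B3LYP-D3(BJ)/def2-SVP in the gas phase, 10.6 kcal/mol, is smaller than that of partner A, 13.7 kcal/mol. Against that cost stands an electronic interaction energy of -20.4 kcal/mol between the two distorted partners at the transition state at B3LYP-D3(BJ)/def2-SVP in the gas phase. The 13.7 kcal/mol of electronic energy to distort partner A, the 10.6 kcal/mol of electronic energy to distort partner B and the electronic interaction energy of -20.4 kcal/mol between them add up to the barrier of 3.9 kcal/mol in electronic energy above the separated molecules at B3LYP-D3(BJ)/def2-SVP in the gas phase.

For the whole step the calculation has a reaction energy of -38.7 kcal/mol at ωB97M-V/def2-TZVP//B3LYP-D3(BJ)/def2-SVP in the gas phase, in free energy (low modes after Grimme, 1 atm), between the minima at the two ends of the path. That leaves the climb itself, which comes out as a 20.3 kcal/mol barrier at ωB97M-V/def2-TZVP//B3LYP-D3(BJ)/def2-SVP in the gas phase, in free energy (low modes after Grimme, 1 atm), above the complex of the two partners. The blind forecast of 22.5 kcal/mol for the barrier in free energy (low modes after Grimme, 1 atm) above the complex of the two partners at ωB97M-V/def2-TZVP//B3LYP-D3(BJ)/def2-SVP in the gas phase lies 2.2 kcal/mol over the calculated value.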